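`Cl[C:6]#[N+:3][O-:7].CS[C:2]1=[CH:5]C(=O)CCC1`

The ring in which the bonds change has five atoms, C2, C5, O7, N3 and C6, and the step that closes it is drawn as `Cl[C:6]#[N+:3][O-:7].CS[C:2]1=[CH:5]C(=O)CCC1>>CS[C@@:2]12CCCC(=O)[C@@H:5]1[O:7][N:3]=[C:6]2Cl`. The step drawn here, read from left to right, is a 1,3-dipolar cycloaddition of a nitrile oxide to an alkene. Partner A is `[O-:7][N+:3]#[C:6]Cl`, which bears N3, C6 and O7, and partner B is `CS[C:2]1=[CH:5]C(=O)CCC1`, which bears C2 and C5.

Read from the structures, two bonds form, C6-C2 and O7-C5. C2-C5 drops to a single bond, and C6-N3, drawn triple on the left, is drawn double on the right. The groups on the reacting atoms differ from one end of the new ring to the other. C6 carries chlorine. C2 carries the methylthio group, and C5 carries a hydrogen and is bonded to the ketone carbon. Both C2 and C5 belong to the six-membered ring, which survives in the product and shares their bond with the new ring. Several matters remain open. How far do the two new bonds reach at the saddle point? Does charge pass between the partners, and in which direction? How high is the barrier, and what does bending each partner cost?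

The optimised structure has C6-C2 at 2.19 Å and O7-C5 at 2.32 Å at the transition state. The closed ring has C6-C2 measuring 1.51 Å at the product end of the path and O7-C5 measuring 1.45 Å.

How far has each bond come in terms of its bond order? The bond orders are of Wiberg's kind, in the IAO basis and the charges are IAO charges, at B3LYP-D3(BJ)/def2-SVP. The bond order of C6-C2 at the transition state, 0.31, is larger than that of O7-C5, 0.22. In terms of progress, C6-C2 stands at 32% of its change in bond order at the transition state, and O7-C5 stands at 23% of its change in bond order. On average the two forming bonds stand at 28% of their change in bond order, with a synchronicity of 0.83 at the transition state. The bonds already present stand at a bond order of 2.01 for C6-N3 at the transition state, a bond order of 1.48 for C2-C5 and a bond order of 1.40 for O7-N3. On this path, the saddle point is early, and the path has a single stage.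

Which partner gives electrons? Partner B has given up 0.05 e of charge at the transition state, and partner A has taken up 0.05 e of charge at the transition state.

How high is the climb? The level is ωB97M-V/def2-TZVP//B3LYP-D3(BJ)/def2-SVP in the gas phase, the energies are given in enthalpy and a barrier is counted from the separated molecules, unless something else is named. The calculation gives a barrier of 16.3 kcal/mol above the separated molecules, in enthalpy at ωB97M-V/def2-TZVP//B3LYP-D3(BJ)/def2-SVP in the gas phase.

Do the frontier orbitals single out one direction of electron flow? The gap from the HOMO of partner A to the LUMO of partner B at B3LYP-D3(BJ)/def2-SVP, 5.9 eV, and the gap from the HOMO of partner B to the LUMO of partner A at B3LYP-D3(BJ)/def2-SVP, 6.0 eV, are about the same.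

What does it cost to bend each partner into shape? The electronic distortion energy of partner B at B3LYP-D3(BJ)/def2-SVP in the gas phase, 9.0 kcal/mol, is smaller than that of partner A, 18.6 kcal/mol. The balance of the climb is then stated in full: the 18.6 kcal/mol of electronic energy to distort partner A, the 9.0 kcal/mol of electronic energy to distort partner B and the electronic interaction energy of -16.9 kcal/mol between them add up to the barrier of 10.7 kcal/mol in electronic energy above the separated molecules at B3LYP-D3(BJ)/def2-SVP in the gas phase.

Where does the step end? The closed ring lies at a reaction energy of -47.1 kcal/mol between the separate, relaxed molecules of the two sides, in enthalpy at ωB97M-V/def2-TZVP//B3LYP-D3(BJ)/def2-SVP in the gas phase.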